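`C[Si](C)(C)[C@@H:6]1[C:1](=O)[CH:8]=[C:4]1C(F)(F)F`

The question: what does putting a chlorine atom in place of the trimethylsilyl group on C6 do to the barrier of the ring opening `C[Si](C)(C)[C@@H:6]1[C:1](=O)[CH:8]=[C:4]1C(F)(F)F>>C[Si](C)(C)/[CH:6]=[C:4](\C(F)(F)F)[CH:8]=[C:1]=O`, whose chloro partner is `O=[C:1]1[CH:8]=[C:4](C(F)(F)F)[C@@H:6]1Cl>>O=[C:1]=[CH:8]/[C:4](C(F)(F)F)=[CH:6]/Cl`?

Both reactants, `C[Si](C)(C)[C@@H:6]1[C:1](=O)[CH:8]=[C:4]1C(F)(F)F` and `O=[C:1]1[CH:8]=[C:4](C(F)(F)F)[C@@H:6]1Cl`, are drawn as four-membered rings holding a ketone and one ring double bond. C1 carries the carbonyl oxygen, C4 carries the trifluoromethyl group, and C8 carries one hydrogen. C6 carries one hydrogen and the group that varies. C1-C6 breaks, C1-C8 rises to a double bond, C4-C6 rises to a double bond, and C8-C4 drops to a single bond. The varied group thus sits directly on an atom that loses a bond.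

The forecaster mistakenly reasoned that each group on C6 would rotate its own way as the bond to C1 broke, though both turn outward in the reactions as drawn. It reasoned that chlorine would swing outward and feed a lone pair into the breaking bond. The forecaster wrongly pictured the trimethylsilyl group, which is drawn trans to the ketene in the product, swinging inward toward the C8 hydrogen and the forming ketene unit, at a penalty that chlorine would escape. The forecaster thought the electronic help from the silicon group would be weaker than direct lone-pair donation. The forecaster concluded that the chloro member would have the lower barrier and that a definite gap would separate the two.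

Energies are given in electronic energy at ωB97M-V/def2-TZVP//B3LYP-D3(BJ)/def2-SVP in the gas phase, unless something else is named, and a barrier is counted from the reactant at its lowest located minimum. As to the direction of the change, the blind forecast that the chloro member would have the lower barrier holds: the barrier in electronic energy above the reactant at its lowest located minimum at ωB97M-V/def2-TZVP//B3LYP-D3(BJ)/def2-SVP in the gas phase for the trimethylsilyl member, 28.9 kcal/mol, is higher than that for the chloro member, 25.8 kcal/mol. The size of the gap comes next: the blind forecast of 3.0 kcal/mol for the gap by which the chloro member would lie below the other, both barriers taken in electronic energy above the reactant at its lowest located minimum at ωB97M-V/def2-TZVP//B3LYP-D3(BJ)/def2-SVP in the gas phase, came out 0.1 kcal/mol too small, which counts as a hit. In the calculation, the barrier in electronic energy above the reactant at its lowest located minimum at ωB97M-V/def2-TZVP//B3LYP-D3(BJ)/def2-SVP in the gas phase of the chloro member lies 3.1 kcal/mol below that of the trimethylsilyl member.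

The transition states come next. The bond to ask about is C1-C6, the one that breaks at the atom where the group was changed. C1-C6 at the transition state of the trimethylsilyl member, 2.12 Å, and that bond at the transition state of the chloro member, 2.10 Å, are about the same. By bond order is meant the Wiberg bond order in the IAO basis, at B3LYP-D3(BJ)/def2-SVP. For the position along the path, the transition state is central in both members.

The step ends at the products `C[Si](C)(C)/C=C(/C=C=O)C(F)(F)F` and `O=C=C/C(=C/Cl)C(F)(F)F`, and the reaction energy in electronic energy between the separate, relaxed molecules of the two sides at ωB97M-V/def2-TZVP//B3LYP-D3(BJ)/def2-SVP in the gas phase for the trimethylsilyl member, -1.1 kcal/mol, and that for the chloro member, -2.0 kcal/mol, are about the same. Last stands the pair of barriers from the level of the geometries, where the barrier in electronic energy above the reactant at its lowest located minimum at B3LYP-D3(BJ)/def2-SVP in the gas phase for the trimethylsilyl member, 25.5 kcal/mol, is higher than that for the chloro member, 22.2 kcal/mol.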